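I start at the reactant end, with both molecules still as drawn. One partner is `C=CC[N+:5](=[CH2:8])[O-:6]`. In it N5 carries a formal positive charge, O6 a formal negative charge, and C8 is a methylene end joined to N5 by a double bond. An allyl group hangs on N5 and takes no part. The other partner is `CC(=O)N[CH:1]=[CH2:4]`. Its reacting atoms are C1 and C4, joined by a double bond. C1 bears the acetamide nitrogen. C4 is the free methylene end.

Now the product, `C=CC[N:5]1[CH2:8][CH2:4][C@H:1](NC(C)=O)[O:6]1`. I read off a ring of five atoms: N5, C8, C4, C1, O6. So two bonds form. C8-C4 is a new bond. O6-C1 is a new bond. C8-N5 drops to a single bond. C4-C1 drops to a single bond. The formal charges on N5 and O6 are gone. C1 becomes a stereocentre. The reacting atoms form a ring of five atoms at the transition state, and its shape is endo.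

My questions. How high is the climb? Where on the path does the transition state lie? How far has each of the two new bonds come at the points I look at? Does the path have one stage or several?

I need conventions, then I walk. On energies: barriers are counted from the complex of the two partners; unless something else is named they are given in electronic energy, in the gas phase, at B3LYP-D3(BJ)/def2-SVP. On bonds: the bond orders are of Wiberg's kind, in the IAO basis and the charges are IAO charges.

I begin near the start of the stretch. I look at the two gaps, carbon to carbon and oxygen to carbon. In the calculation, at 4% of the stretch of the path in which the bonds change the electronic energy at B3LYP-D3(BJ)/def2-SVP in the gas phase is 6.8 kcal/mol above the complex of the two partners, with C8-C4 at 2.73 Å (bond order 0.06), O6-C1 at 2.62 Å (0.05).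

Next I ask about the top. I want its place on the path. By the computed path, the transition state comes at 46% of the stretch of the path in which the bonds change. I look at the same two gaps there: at 46% of the stretch of the path in which the bonds change the electronic energy at B3LYP-D3(BJ)/def2-SVP in the gas phase is 16.0 kcal/mol above the complex of the two partners, with C8-C4 at 2.09 Å (bond order 0.45), O6-C1 at 2.25 Å (0.28). As for the verdict on its position, judged by how far the bond changes have come, the transition state is early.

Now the height itself. The path's own top corresponds to a barrier of 16.0 kcal/mol in electronic energy above the complex of the two partners at B3LYP-D3(BJ)/def2-SVP in the gas phase. A second level on the same geometry gives a barrier of 19.8 kcal/mol in electronic energy above the complex of the two partners at ωB97M-V/def2-TZVP//B3LYP-D3(BJ)/def2-SVP in the gas phase.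

Then the two new bonds, each taken alone. For the carbon-carbon one, C8-C4 reaches half of its change at 48% of the stretch of the path in which the bonds change. For the oxygen-carbon one, O6-C1 reaches half of its change at 63% of that stretch.

One stage or several? The path has a single stage.

I move on toward the product end. What remains to check is how the two contacts stand beyond the top, and what energy goes with them. There the calculation finds that at 74% of the stretch of the path in which the bonds change the electronic energy at B3LYP-D3(BJ)/def2-SVP in the gas phase is 2.2 kcal/mol above the complex of the two partners, with C8-C4 at 1.67 Å (bond order 0.88), O6-C1 at 1.97 Å (0.57).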